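Bonds to make and break, read off the labels in `CN(C)C(N)[CH:9](O)[OH:6]>>CN(C)C(N)[C:9](O)=[O:6].[H][H]`. A class here gathers steps in which the same bonds change; in this step a hydrogen-hydrogen bond forms, a carbon-hydrogen bond breaks, a hydrogen-oxygen bond breaks and a carbon-oxygen single bond becomes a double bond; its fellow members are steps that start from one molecule, from two public data sets, recomputed here. In the steps of one class the same bonds change and the same ones share an atom; the members have at most 9 non-hydrogen atoms. Note to self, start with the reactant: one open-chain molecule with no formal charge, a geminal diol. C9 is the reacting carbon and carries four groups: the hydroxyl oxygen O6, a second hydroxyl group, H9 and a neighbouring carbon. That neighbouring carbon bears a primary amino group, a dimethylamino group and one hydrogen. The two hydrogens that matter start on adjacent atoms: H9 stands on C9, H6 stands on O6, and C9-O6 is the single bond joining those two atoms. C9-H9 breaks, O6-H6 breaks, and H6-H9 forms, the new bond of the hydrogen molecule that leaves as the second product. C9-O6 rises to a double bond. The organic product is a carboxylic acid. What is new in it is the carbonyl group: C9 now bears O6 as a doubly bonded oxygen and has no hydrogen left, and O6 has no hydrogen either. At the saddle point, C9, O6, H6 and H9 form a ring of four atoms. Counted from the minimum at the reactant end of the path: electronic energies, gas phase, geometries from B3LYP-D3(BJ)/def2-SVP throughout. This step's barrier reads 74.3 kcal/mol at B3LYP/def2-SVP and 74.0 kcal/mol at B3LYP-D3(BJ)/def2-SVP, a move by -0.3 kcal/mol. In its class, 106 steps computed alike, the same change comes to -0.5 kcal/mol in the median and to between -1.0 kcal/mol and -0.3 kcal/mol in eight of ten: this step lies at the upper edge of that span. The class's median move is small, -0.5 kcal/mol, so it is the allowance that counts; take the barrier at B3LYP/def2-SVP of a next step computed alike and add the median of its class; the barrier at B3LYP-D3(BJ)/def2-SVP should lie within 0.5 kcal/mol of that: in the class itself that held for eight of ten or more of the steps. This step's own barriers, 74.3 kcal/mol at B3LYP/def2-SVP and 74.0 kcal/mol at B3LYP-D3(BJ)/def2-SVP, differ by 0.3 kcal/mol; with the median added the sum reads 73.8 kcal/mol and misses by 0.2 kcal/mol: within the allowance. The 106 steps counted include this step.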